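`O=[C:1]1[C@H:2]2[CH:8]=[CH:6][C@@H:7]([O:5]1)[CH:9]=[CH:4]2>>O=[C:1]=[O:5].[cH:2]1[cH:8][cH:6][cH:7][cH:9][cH:4]1`

`O=[N+]([O-])c1ccc([C:4]2=[CH:9][C@@H:7]3[CH:6]=[CH:8][C@H:2]2[C:1](=O)[O:5]3)cc1>>O=[C:1]=[O:5].O=[N+]([O-])c1ccc(-[c:4]2[cH:2][cH:8][cH:6][cH:7][cH:9]2)cc1`

The two reactions shown share their class: either one, taken from left to right as drawn, is a retro-Diels-Alder loss of carbon dioxide from the bicyclic adduct of a 2-pyrone and an alkyne.

The two structures differ at one position: C4 carries a hydrogen atom in the hydrogen member and a 4-nitrophenyl group in the 4-nitrophenyl member. The left-hand side of each reaction is one bicyclic molecule. Its bridgehead carbons, C2 and C7, are linked by three bridges: the alkene unit C8-C6, the alkene unit C4-C9, and a bridge of C1 and O5, in which C1 also carries a carbonyl oxygen. The right-hand side is two molecules. One is carbon dioxide, built from C1, O5 and the carbonyl oxygen. The other is a six-membered ring of C2, C8, C6, C7, C9 and C4: benzene in the hydrogen member, and a benzene ring bearing the 4-nitrophenyl group in the 4-nitrophenyl member. In both reactions C2-C1 and C7-O5 break, and no bond joins two atoms that are unbonded on the left-hand side. O5-C1 rises to a double bond. C2-C8, C2-C4, C6-C7 and C7-C9, drawn single on the left-hand side, gain double-bond character as bonds of the benzene ring. C8-C6 and C4-C9, drawn double on the left-hand side, are bonds of that ring on the right-hand side. On the left-hand side the changed group stands on C4, an alkene carbon next to C2, whose bond to C1 breaks. On the right-hand side it stands on C4 as a carbon of the benzene ring, and carbon dioxide carries none of it. Neither bond that breaks ends on C4.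

Lower means more negative or less positive, and a lower member is named only where the two differ by more than 1.0 kcal/mol; the four reaction energies are electronic energies, computed for the gas phase; at neither level is a structure relaxed again: reactants and products stand as optimised at B3LYP-D3(BJ)/def2-SVP; a reaction energy is, for both members, the difference between the separate, relaxed molecules of the two sides, left-hand side subtracted from right-hand side.

At B3LYP/def2-SVP, -55.1 kcal/mol is computed as the reaction energy of the hydrogen member, -53.7 kcal/mol as that of the 4-nitrophenyl member; the difference comes to 1.4 kcal/mol, and the lower value belongs to the hydrogen member.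

The reaction energies at B3LYP-D3(BJ)/def2-SVP are -50.0 kcal/mol (the hydrogen member) and -48.1 kcal/mol (the 4-nitrophenyl member): a difference of 1.9 kcal/mol, and the hydrogen member lies lower.

The 4-nitrophenyl member's reaction energy less the hydrogen member's equals the energy of an exchange on paper, in which the 4-nitrophenyl member's reaction runs forwards and the hydrogen member's backwards.

As the level changes, the hydrogen member's reaction energy shifts by +5.1 kcal/mol, the 4-nitrophenyl member's by +5.6 kcal/mol; that takes the difference from +1.4 kcal/mol to +1.9 kcal/mol: a change of 0.5 kcal/mol.

For this class the count runs over 329 pairs, which draw on 247 reactions: 0.2 kcal/mol is the median size of a difference's change, 5.8 kcal/mol that of a reaction energy's shift; in eight pairs out of ten the change is 0.4 kcal/mol or less; for the 251 pairs that can be ranked at B3LYP/def2-SVP, the ranking at B3LYP-D3(BJ)/def2-SVP is the same in 239, reversed in none and too close to call in 12; the pairs counted for the class include this pair.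

Given a further pair from this class, take the difference at B3LYP-D3(BJ)/def2-SVP to be its value at B3LYP/def2-SVP: within 0.4 kcal/mol of that value eight times out of ten; in 239 of the 251 ranked pairs the lower member stays the same; one reaction energy alone shifts by 5.8 kcal/mol in the median, at least double the 0.2 kcal/mol of a difference; the accuracy of either level is not what these counts test.

Carried over unchanged, this pair's difference would be off by 0.5 kcal/mol, outside the 0.4 kcal/mol allowed; and the hydrogen member keeps the lower reaction energy from B3LYP/def2-SVP to B3LYP-D3(BJ)/def2-SVP.

How often such an estimate holds was counted on some computed cases of the class; for further cases it may hold less often.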